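I write the step down: `CC(C)OC/[CH:1]=[O+:3]/[BH3-:4]>>CC(C)OC[CH2:1][O:3][BH2:4]`. I read the groups off the left side. O3 stands between C1 and B4, with a plus charge on O3 and a minus charge on B4. B4 carries three hydrogens, and H4 is one of them. C1 carries one hydrogen and a methylene group, and that methylene bears an isopropoxy group. Now the right side. C1 carries two hydrogens, and O3 has single bonds to C1 and B4. B4-H4 breaks. H4-C1 forms. C1-O3 drops to a single bond.

The step drawn here, read from left to right, is a hydride shift from boron to carbon in the Lewis adduct of a borane and a carbonyl compound.

I have three questions. How high is the saddle point between the two ends? Does that height stay put from one kind of energy to the next? Where does the count begin?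

Before any energy, I fix the convention: barriers are counted from the reactant at its lowest located minimum; unless something else is named they are given in electronic energy, in the gas phase, at ωB97M-V/def2-TZVP//B3LYP-D3(BJ)/def2-SVP. I begin with the bare electronic energy, where the calculation finds a barrier in electronic energy above the reactant at its lowest located minimum at ωB97M-V/def2-TZVP//B3LYP-D3(BJ)/def2-SVP in the gas phase that comes to 13.1 kcal/mol.

Now I go through the kinds of energy, one at a time. With zero-point energy included, I write down a barrier in electronic energy with zero-point energy above the reactant at its lowest located minimum at ωB97M-V/def2-TZVP//B3LYP-D3(BJ)/def2-SVP in the gas phase that comes to 12.1 kcal/mol.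

The enthalpy of activation is the enthalpy of the saddle point minus the enthalpy of the reactant. For this step I note a barrier in enthalpy above the reactant at its lowest located minimum at ωB97M-V/def2-TZVP//B3LYP-D3(BJ)/def2-SVP in the gas phase that comes to 11.8 kcal/mol. I also check that move on its own: going from electronic energy to enthalpy at B3LYP-D3(BJ)/def2-SVP in the gas phase lowers the barrier, counted from the reactant at its lowest located minimum, by 1.3 kcal/mol.

With harmonic modes, I have a barrier in free energy (harmonic, 1 atm) above the reactant at its lowest located minimum at ωB97M-V/def2-TZVP//B3LYP-D3(BJ)/def2-SVP in the gas phase that comes to 12.2 kcal/mol. I check that move on its own too: going from electronic energy to free energy (harmonic, 1 atm) at B3LYP-D3(BJ)/def2-SVP in the gas phase moves the barrier, counted from the reactant at its lowest located minimum, by 0.9 kcal/mol, which counts as about the same. Then I change the treatment of the low modes, and I have a barrier in free energy (low modes after Grimme, 1 atm) above the reactant at its lowest located minimum at ωB97M-V/def2-TZVP//B3LYP-D3(BJ)/def2-SVP in the gas phase that comes to 12.3 kcal/mol.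

The standard state is the last thing to change. The harmonic treatment now gives a barrier in free energy (harmonic, 1 M) above the reactant at its lowest located minimum at ωB97M-V/def2-TZVP//B3LYP-D3(BJ)/def2-SVP in the gas phase that comes to 12.2 kcal/mol. The Grimme treatment gives a barrier in free energy (low modes after Grimme, 1 M) above the reactant at its lowest located minimum at ωB97M-V/def2-TZVP//B3LYP-D3(BJ)/def2-SVP in the gas phase that comes to 12.3 kcal/mol.

That leaves the starting point. The minimum at the reactant end of the path is a zero of its own. From there I count a barrier in electronic energy above the minimum at the reactant end of the path at ωB97M-V/def2-TZVP//B3LYP-D3(BJ)/def2-SVP in the gas phase that comes to 12.7 kcal/mol.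

Last, I look at where the step leads. It has a reaction energy of -39.0 kcal/mol in electronic energy between the minima at the two ends of the path at B3LYP-D3(BJ)/def2-SVP in the gas phase. It also has a reaction energy of -39.2 kcal/mol in electronic energy between the minima at the two ends of the path at ωB97M-V/def2-TZVP//B3LYP-D3(BJ)/def2-SVP in the gas phase.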